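I start with what is drawn. The ylide `C/[N+:2]([CH2-:3])=[CH:5]/C#N` has a bare methylene end, C3, and a second carbon end, C5, which bears a cyano group. N2 between them bears a methyl group. The alkyne `CS[C:4]#[CH:7]` has a methylthio group on C4 and a hydrogen on C7. C5-C7 forms and C3-C4 forms, and the product `CSC1=C[C@H](C#N)N(C)C1` is a five-membered ring. I commit to that picture and move on.

How high should the climb be? The forecaster reasoned that the cyano group would draw density from C5 and leave C3 as the nucleophilic end. It thought that sulfur would push density toward C7 and leave C4 as the electrophilic end. The forecaster judged this pairing to be the matched one and expected an easy climb. It expected some cost from conjugation with the nitrile that would be given up on the way. For the reaction energy the forecaster argued that pi bonds would be traded for sigma bonds, so it expected a strongly downhill step.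

Now I need energies, and a convention comes with them: what follows is electronic energy at ωB97M-V/def2-TZVP on geometries from B3LYP-D3(BJ)/def2-SVP in the gas phase wherever nothing else is named, with each barrier counted from the separated molecules. The saddle point stands at a barrier in electronic energy above the separated molecules at ωB97M-V/def2-TZVP//B3LYP-D3(BJ)/def2-SVP in the gas phase that comes to 0.6 kcal/mol. The blind forecast of 11.0 kcal/mol for the barrier in electronic energy above the separated molecules at ωB97M-V/def2-TZVP//B3LYP-D3(BJ)/def2-SVP in the gas phase was 10.4 kcal/mol too high. Across the whole step I find a reaction energy in electronic energy between the separate, relaxed molecules of the two sides at ωB97M-V/def2-TZVP//B3LYP-D3(BJ)/def2-SVP in the gas phase that comes to -78.6 kcal/mol. On that energy, the blind forecast of -60.0 kcal/mol for the reaction energy in electronic energy between the separate, relaxed molecules of the two sides at ωB97M-V/def2-TZVP//B3LYP-D3(BJ)/def2-SVP in the gas phase was 18.6 kcal/mol too high.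

Next I change the kind of energy, one step at a time. With zero-point energy I get a barrier in electronic energy with zero-point energy above the separated molecules at ωB97M-V/def2-TZVP//B3LYP-D3(BJ)/def2-SVP in the gas phase that comes to 1.8 kcal/mol. The enthalpy version is a barrier in enthalpy above the separated molecules at ωB97M-V/def2-TZVP//B3LYP-D3(BJ)/def2-SVP in the gas phase that comes to 1.3 kcal/mol. Then free energy: going from electronic energy to free energy (harmonic, 1 atm) at B3LYP-D3(BJ)/def2-SVP in the gas phase raises the barrier, counted from the separated molecules, by 14.1 kcal/mol. With the other treatment of low modes I have a barrier in free energy (low modes after Grimme, 1 atm) above the separated molecules at ωB97M-V/def2-TZVP//B3LYP-D3(BJ)/def2-SVP in the gas phase that comes to 14.8 kcal/mol. The standard state of a free energy for dissolved species is a fixed reference concentration of each species, in place of a fixed reference pressure. On that state the calculation has a barrier in free energy (harmonic, 1 M) above the separated molecules at ωB97M-V/def2-TZVP//B3LYP-D3(BJ)/def2-SVP in the gas phase that comes to 12.8 kcal/mol.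

Last question: from where do I count? The two partners form a complex, and from it the saddle point shows a barrier in electronic energy above the complex of the two partners at ωB97M-V/def2-TZVP//B3LYP-D3(BJ)/def2-SVP in the gas phase that comes to 5.9 kcal/mol.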